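The step is drawn here: `[RhH2+:4]<-1<-2(<-[CH2:7]=[CH:5]2[C@H](C2C(c3c(cccc3)C(C=2)=O)=O)[OH:1])(<-[OH:3]C)<-[P:6](C(C)C)(C(C)C)CC[P:8]1(C(C)C)C(C)C>>[RhH+:4]<-1([C@H:5]([C@@H]([OH:1])C2C(c3ccccc3C(=O)C=2)=O)[CH3:7])(<-[OH:3]C)<-[P:8](CC[P:6]1(C(C)C)C(C)C)(C(C)C)C(C)C` Begin at the far end of the starting structure, at the naphthoquinone unit, where a benzene ring is fused to a quinone ring with its pair of ketone groups. One vinylic carbon of the quinone ring carries a side-chain carbon, and that carbon holds the hydroxyl group of O1. The same carbon is bonded to C5, and C5 and C7 form the alkene, with C7 as its terminal methylene group. From this alkene the walk reaches Rh4.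

Both energies and geometries come from OrbMol v2 (a neural network potential). Arrows mark ligand atoms that lend electrons to the metal, and arrows from neighbouring carbons stand for one side-on hold. The ligands on Rh4 at the start include bis(diisopropylphosphino)ethane and methanol. The diphosphine holds Rh4 through P6 and P8, each phosphorus bearing a pair of isopropyl groups, and the methanol holds it through its oxygen, whose hydrogen is H3. The alkene and the hydrides, H4 among them, complete the set on the metal. The whole holds one positive charge overall, and no counterion was included. What happens here is a hydride shift from a cationic rhodium dihydride to the end carbon of a bound alkene. C7-H4 forms, and Rh4-H4 and Rh4-C7 pass into an agostic contact. In the end drawing C5 sits on Rh4 as an alkyl carbon and C7 is a methyl group, while the carbinol carbon and the quinone ring stay as they were.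

The drawing leaves several questions open. Must the alkene turn about Rh4 before the hydride can reach C7? Does the metal let go of the new bond entirely? Does the hydroxyl group of O1 stay in contact with H3 throughout? How many arrangements of the ligands were examined?

The alkene starts lined up with the bond from Rh4 to H4, so no turn is in the barrier. One arrangement of the ligands was computed. Rh4-H4 is 1.57 Å in the first minimum, 1.61 Å at the saddle and 1.83 Å in the second minimum. Rh4-C7 is 2.28 Å in the first minimum, 2.24 Å at the saddle point and 2.31 Å in the second minimum. In the second minimum C7-H4 reads 1.20 Å. The saddle-point length of C7-H4 is left out, as the method fixes it less well. At the end H4 and C7 are held by Rh4 in an agostic contact that is not drawn. C5-C7 moves from 1.37 Å through 1.42 Å in the transition structure to 1.50 Å. At the saddle point Rh4-C5 is 2.17 Å, in the second minimum 2.09 Å. Rh4-P8 is 2.40 Å in the first minimum, 2.36 Å at the saddle and 2.27 Å in the second minimum. Rh4-P6 goes from 2.26 Å in the first minimum to 2.30 Å at the saddle point and to 2.35 Å in the second minimum. In the first minimum H3···O1 is 1.8 Å, at the transition state 1.8 Å, in the second minimum 1.7 Å.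

Now for the energies. OrbMol v2 approximates ωB97M-V/def2-TZVPD, and a small network trained at this level on similar steps corrected its electronic energies. Zero-point energy is not part of the electronic energies, and a hydrogen moves in this step. Values are gas-phase electronic energy, measured from the starting minimum. The step requires a climb of 3.1 kcal/mol to the saddle point. The barrier is that of a single starting conformer. The second minimum sits 1.7 kcal/mol below the first. Only this step of the cycle was computed.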